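Read off the groups on the reacting atoms as they are drawn: `O=C(C[S:2][O:6][CH2:3][C:9]#[CH:4])C(F)(F)F>>O=C(C[S@:2]([CH:4]=[C:9]=[CH2:3])=[O:6])C(F)(F)F`. As drawn, from left to right, this step is a [2,3]-sigmatropic rearrangement of a propargylic sulfenate to an allenyl sulfoxide. What do you see on the left, in `[CH:4]#[C:9][CH2:3][O:6][S:2]CC(=O)C(F)(F)F`? S2 has two single bonds, one to O6 and one to a methylene carbon; that methylene is attached to a ketone carbonyl, and the carbonyl carbon carries a trifluoromethyl group. O6 links S2 to C3, another methylene carbon, and C3 is bonded to C9, one carbon of a terminal alkyne; the other alkyne carbon, C4, carries one hydrogen. And on the right, in `[CH2:3]=[C:9]=[CH:4][S@:2](=[O:6])CC(=O)C(F)(F)F`? S2 has three neighbours: the methylene on the ketone side, O6 as a doubly bonded oxygen, and C4. C4, C9 and C3 make up an allene, with one hydrogen on C4 and a methylene end at C3. The product is drawn with a defined configuration at S2. Which bond is new? C4-S2 forms. Which is gone? C3-O6 breaks. What of the others? C9-C3 rises to a double bond, O6-S2 rises to a double bond, and C4-C9, a triple bond on the left, is a double bond on the right. At the transition state, S2, O6, C3, C9 and C4 form a ring of five atoms. The energies are electronic, in the gas phase; reaction energies are differences between the reactant and the product, each at its lowest located minimum; both levels are run on one set of geometries, from B3LYP-D3(BJ)/def2-SVP. At B3LYP-D3(BJ)/def2-SVP this step's reaction energy is 5.5 kcal/mol; at ωB97M-V/def2-TZVP it is -1.3 kcal/mol, a shift of -6.8 kcal/mol; so the reaction energy changes sign with the level. Within the class, over 89 counted steps, the median shift is -7.8 kcal/mol, with eight of ten between -9.2 kcal/mol and -6.7 kcal/mol; this step is among those counted and lies inside that span. For a further step in this class, take 7.8 kcal/mol off its reaction energy at B3LYP-D3(BJ)/def2-SVP to estimate the one at ωB97M-V/def2-TZVP, usually to within 1.4 kcal/mol, as far as that span reaches from the median; the margin tells how well the one level can stand in for the other in this class, not how accurate either is. This step by the rule: 5.5 kcal/mol less 7.8 kcal/mol comes to -2.3 kcal/mol, against -1.3 kcal/mol at ωB97M-V/def2-TZVP, 1.0 kcal/mol away, inside the margin.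

How often such an estimate holds was counted on some computed cases of the class; for further cases it may hold less often.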